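`CC(C)C[C:5](=[CH2:6])[CH2:2][O:8][C:7]#[N:9]`

A: Take the ring of six reacting atoms at the saddle point, C5, C6, N9, C7, O8 and C2, in the step `CC(C)C[C:5](=[CH2:6])[CH2:2][O:8][C:7]#[N:9]>>CC(C)C[C:5]([CH2:6][N:9]=[C:7]=[O:8])=[CH2:2]`.

B: What does the reactant hold, read along that chain?

A: C6 is a terminal methylene, doubly bonded to C5. C5 carries the branched alkyl chain and is joined to the methylene C2. C2 holds O8, and O8 carries the cyano group, with C7 triple-bonded to N9. In the product, N9 is bonded to C6, and C7 stands between N9 and O8 with a double bond to each. The step drawn here, read from left to right, is a [3,3]-sigmatropic rearrangement of an allylic cyanate or thiocyanate to an isocyanate or isothiocyanate.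

B: Which bonds change?

A: N9-C6 forms and O8-C2 breaks. C7-O8 rises to a double bond, and C2-C5 rises to a double bond. C5-C6 drops to a single bond. N9-C7 is drawn triple on the left and double on the right.

B: Where do the structures come from?

A: The saddle point and the minima on both sides were optimised at B3LYP-D3(BJ)/def2-SVP in the gas phase. Every other level here is a single point on those structures.

B: That leaves the energies open. How high is the barrier at each level, and how far does each level stand from the level of the geometry?

A: The setting, unless another is named: electronic energy, B3LYP-D3(BJ)/def2-SVP, the gas phase; a barrier is measured from the reactant at its lowest located minimum.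

B: Keep the functional and change the basis set. What happens to the barrier?

A: From B3LYP-D3(BJ)/def2-SVP to B3LYP-D3(BJ)/def2-TZVP//B3LYP-D3(BJ)/def2-SVP the barrier, counted from the reactant at its lowest located minimum, falls by 3.1 kcal/mol; both barriers are in electronic energy in the gas phase.

B: Now the other functional, with the basis set unchanged.

A: From B3LYP-D3(BJ)/def2-SVP to ωB97X-D/def2-SVP//B3LYP-D3(BJ)/def2-SVP the barrier, counted from the reactant at its lowest located minimum, rises by 6.1 kcal/mol; both barriers are in electronic energy in the gas phase.

B: And with both changed at once?

A: From B3LYP-D3(BJ)/def2-SVP to ωB97X-D/def2-TZVP//B3LYP-D3(BJ)/def2-SVP the barrier, counted from the reactant at its lowest located minimum, rises by 3.2 kcal/mol; both barriers are in electronic energy in the gas phase.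

B: Those are the shifts. What are the barriers themselves?

A: Keeping the structures of the saddle point and of the minima on both sides as B3LYP-D3(BJ)/def2-SVP gave them, the barrier in electronic energy above the reactant at its lowest located minimum in the gas phase is 17.3 kcal/mol at B3LYP-D3(BJ)/def2-SVP, 14.2 kcal/mol at B3LYP-D3(BJ)/def2-TZVP, 23.4 kcal/mol at ωB97X-D/def2-SVP and 20.5 kcal/mol at ωB97X-D/def2-TZVP.

B: And the energy of the whole step, from reactant to product, in the same order of levels?

A: The step comes to a reaction energy of -30.2 kcal/mol at B3LYP-D3(BJ)/def2-SVP in the gas phase, in electronic energy, between the reactant and the product, each at its lowest located minimum. With the basis set changed, the calculation has a reaction energy of -28.7 kcal/mol at B3LYP-D3(BJ)/def2-TZVP//B3LYP-D3(BJ)/def2-SVP in the gas phase, in electronic energy, between the reactant and the product, each at its lowest located minimum. The other functional yields a reaction energy of -31.2 kcal/mol at ωB97X-D/def2-SVP//B3LYP-D3(BJ)/def2-SVP in the gas phase, in electronic energy, between the reactant and the product, each at its lowest located minimum. With both changed, the figure is a reaction energy of -29.4 kcal/mol at ωB97X-D/def2-TZVP//B3LYP-D3(BJ)/def2-SVP in the gas phase, in electronic energy, between the reactant and the product, each at its lowest located minimum.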